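`CO[C@H:3]1[CH:9]=[C:4](C=O)[C:6]1=O>>CO/[CH:3]=[CH:9]\[C:4](C=O)=[C:6]=O`

`COC(=O)O[C:4]1=[CH:9][C@@H:3](OC)[C:6]1=O>>COC(=O)O[C:4](/[CH:9]=[CH:3]\OC)=[C:6]=O`

One class holds both reactions shown: taken from left to right as drawn, either one is an electrocyclic ring opening of a cyclobutenone to a vinylketene.

The single change between the two reactions is the group on C4: a formyl group in the formyl member, a methoxycarbonyloxy group in the methoxycarbonyloxy member. The left-hand side of each reaction holds a four-membered ring of C3, C9, C4 and C6. In this ring, C6 is the carbonyl carbon, C3 carries a methoxy group and a hydrogen atom, and C9 carries a hydrogen atom. The right-hand side of each reaction holds an open chain, a vinylketene, with C6 and its oxygen atom at one end and C3 and its methoxy group at the other. In both reactions, C6-C3 breaks and the ring is gone. C9-C3 rises to a double bond, C6-C4 rises to a double bond, and C4-C9 drops to a single bond. The changed group sits directly on C4, an atom whose bonds change, on both sides of each reaction. On the left-hand side, C4 is a ring atom bonded to C9 and C6; on the right-hand side, it is the chain atom between them. The formyl group is attached to C4 through its carbonyl carbon, the methoxycarbonyloxy group through an oxygen atom.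

The same structures, those optimised at B3LYP-D3(BJ)/def2-SVP, are used at both levels; either member's reaction energy is a difference between the reactant and the product, each at its lowest located minimum: right-hand side less left-hand side; the reaction energies compared are electronic ones, for the gas phase; a difference of 1.0 kcal/mol or less is too close to call; above that, the lower reaction energy is the more negative or less positive one.

The formyl member has a reaction energy of -18.1 kcal/mol at M06-2X/def2-TZVP, the methoxycarbonyloxy member one of 4.6 kcal/mol, so that the formyl member lies 22.7 kcal/mol lower.

At ωB97M-V/def2-TZVP the formyl member shows a reaction energy of -15.0 kcal/mol, the methoxycarbonyloxy member one of 6.0 kcal/mol; the difference comes to 21.0 kcal/mol, and the lower value belongs to the formyl member.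

Run the methoxycarbonyloxy member's reaction forwards and the formyl member's backwards, on paper: the energy of that exchange is the methoxycarbonyloxy member's reaction energy less the formyl member's.

On going from M06-2X/def2-TZVP to ωB97M-V/def2-TZVP the reaction energy of the formyl member shifts by +3.1 kcal/mol, the one of the methoxycarbonyloxy member by +1.4 kcal/mol; the difference between the two changes by 1.7 kcal/mol, from +22.7 kcal/mol to +21.0 kcal/mol.

From 307 reactions of this class 350 pairs were formed and counted: 0.3 kcal/mol is the median size of a difference's change, 2.4 kcal/mol that of a reaction energy's shift; in eight pairs out of ten the change is 0.6 kcal/mol or less; a lower member can be named at M06-2X/def2-TZVP in 247 pairs: at ωB97M-V/def2-TZVP the same member is lower in 229, the other in none, and the call is too close in 18; that count includes this pair.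

For a pair of the class that was not counted, carry the difference at M06-2X/def2-TZVP over unchanged; eight times out of ten the difference at ωB97M-V/def2-TZVP lies within 0.6 kcal/mol of that; the lower member stays the lower in 229 of 247 pairs that can be ranked; single reaction energies are shifted at least twice as much, 2.4 kcal/mol against 0.3 kcal/mol in the median; what is measured is the change of level, not the error of either level.

For this pair the rule is off by 1.7 kcal/mol, a miss outside the 0.6 kcal/mol that covers eight pairs in ten; the ranking is the same both times: the formyl member lies lower at M06-2X/def2-TZVP and at ωB97M-V/def2-TZVP.

How often such an estimate holds was counted on some computed cases of the class; for further cases it may hold less often.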